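Start with what you can see on the drawn molecules. In `CC(C)C(=O)[CH:2]=[CH2:1]`, C2 carries the carbonyl group with its isopropyl group, and C1 is a bare methylene end. In `[CH2:4]=[CH:7][CH:3]=[CH2:8]`, C4 and C8 are methylene ends, and C7 and C3 carry only hydrogen. The whole step is `[CH2:4]=[CH:7][CH:3]=[CH2:8].CC(C)C(=O)[CH:2]=[CH2:1]>>CC(C)C(=O)[C@@H:2]1[CH2:8][CH:3]=[CH:7][CH2:4][CH2:1]1`.

As drawn, from left to right, this step is a Diels-Alder reaction.

What has to happen? Two new bonds form, C4-C1 and C8-C2. C7-C3 rises to a double bond. C4-C7, C3-C8 and C1-C2 each drop to a single bond. At the transition state the reacting atoms form a ring of six atoms, and the path is endo, with the carbonyl group s-cis to the C1-C2 double bond.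

How high should the climb be? From the structures one would expect the carbonyl group on C2 to lower the empty orbital of the dienophile and speed the addition. The forecaster reasoned that the barrier should also include the cost of bringing the diene into its less favoured conformation. And how far down should the step go? The forecaster argued that turning two pi bonds into two sigma bonds in a ring should be exothermic.

Now the convention: the level is ωB97M-V/def2-TZVP//B3LYP-D3(BJ)/def2-SVP in the gas phase, the energies are given in electronic energy and a barrier is counted from the separated molecules, unless something else is named. In the calculation the saddle point has a barrier of 15.2 kcal/mol above the separated molecules, in electronic energy at ωB97M-V/def2-TZVP//B3LYP-D3(BJ)/def2-SVP in the gas phase. The blind forecast of 18.0 kcal/mol for the barrier in electronic energy above the separated molecules at ωB97M-V/def2-TZVP//B3LYP-D3(BJ)/def2-SVP in the gas phase proved 2.8 kcal/mol too high.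

How far does the number move with the method? Keeping the structures of the saddle point and of the minima on both sides as B3LYP-D3(BJ)/def2-SVP gave them, the barrier in electronic energy above the separated molecules in the gas phase is 8.4 kcal/mol at B3LYP-D3(BJ)/def2-SVP, 7.9 kcal/mol at B3LYP-D3(BJ)/6-31G(d), 6.6 kcal/mol at PBE0-D3(BJ)/def2-SVP, 9.0 kcal/mol at PBE0-D3(BJ)/def2-TZVP and 15.2 kcal/mol at ωB97M-V/def2-TZVP. Now compare each with the method that made the geometries. First, the change of basis set: in electronic energy in the gas phase, the change from B3LYP-D3(BJ)/def2-SVP to B3LYP-D3(BJ)/6-31G(d)//B3LYP-D3(BJ)/def2-SVP moves the barrier, counted from the separated molecules, by 0.5 kcal/mol: the two values count as about the same. Next, the change of functional: in electronic energy in the gas phase, the change from B3LYP-D3(BJ)/def2-SVP to PBE0-D3(BJ)/def2-SVP//B3LYP-D3(BJ)/def2-SVP lowers the barrier, counted from the separated molecules, by 1.8 kcal/mol. Then both changes at once: in electronic energy in the gas phase, the change from B3LYP-D3(BJ)/def2-SVP to PBE0-D3(BJ)/def2-TZVP//B3LYP-D3(BJ)/def2-SVP moves the barrier, counted from the separated molecules, by 0.6 kcal/mol: the two values count as about the same.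

And what does a continuum do to the climb? Take one solvent under two models: the barrier, counted from the separated molecules, moves by 0.1 kcal/mol on the way from the gas phase into a conductor-like polarizable continuum model of acetonitrile, at B3LYP-D3(BJ)/def2-SVP, in electronic energy: the two values count as about the same; the barrier, counted from the separated molecules, moves by 0.1 kcal/mol on the way from the gas phase into the SMD (solvation model based on density) continuum model of acetonitrile, at B3LYP-D3(BJ)/def2-SVP, in electronic energy: the two values count as about the same. Then take the second solvent under the same two models: the barrier, counted from the separated molecules, moves by 0.1 kcal/mol on the way from the gas phase into a conductor-like polarizable continuum model of toluene, at B3LYP-D3(BJ)/def2-SVP, in electronic energy: the two values count as about the same; the barrier, counted from the separated molecules, moves by 0.2 kcal/mol on the way from the gas phase into the SMD (solvation model based on density) continuum model of toluene, at B3LYP-D3(BJ)/def2-SVP, in electronic energy: the two values count as about the same.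

Where does the step lead? The path shows a reaction energy of -39.3 kcal/mol between the minima at the two ends of the path, in electronic energy at ωB97M-V/def2-TZVP//B3LYP-D3(BJ)/def2-SVP in the gas phase. It also shows a reaction energy of -37.0 kcal/mol between the minima at the two ends of the path, in electronic energy at B3LYP-D3(BJ)/def2-SVP in the gas phase. The molecules show a reaction energy of -46.7 kcal/mol between the separate, relaxed molecules of the two sides, in electronic energy at ωB97M-V/def2-TZVP//B3LYP-D3(BJ)/def2-SVP in the gas phase. The blind forecast of -42.0 kcal/mol for the reaction energy in electronic energy between the separate, relaxed molecules of the two sides at ωB97M-V/def2-TZVP//B3LYP-D3(BJ)/def2-SVP in the gas phase proved 4.7 kcal/mol too high.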